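As drawn, the reactant `C/[C:1](N)=[N:5]/[C:9](N)=[CH:6]\C` carries its four reacting atoms in a row: C1, N5, C9, C6. C1 bears a methyl group and an amino group and is doubly bonded to N5. N5 is singly bonded to C9, which bears the second amino group and is doubly bonded to C6. C6 carries one hydrogen and a methyl group. The product `C[C:1]1(N)[N:5]2[C:9]1(N)[CH:6]2C` keeps every atom. Two bonds form, C9-C1 and C6-N5, so the chain closes into two fused rings of three atoms each that share the edge between N5 and C9. C9-C6 drops to a single bond, and C1-N5 drops to a single bond as well. At the transition state the reacting atoms form a ring of four atoms.

A forecaster who saw only these structures reasoned along the following lines. It reasoned that C9-C1 would join two carbons that each carry an amino group and no hydrogen, and that this bond should therefore be reluctant to form. The forecaster thought that C6 would reach the imine nitrogen with greater ease, so C6-N5 was expected to change before C9-C1. The forecaster pictured a path in two stages, in which C9-C1 would close only beyond the saddle point. The forecaster judged that the product would lie above the reactant in energy, so the transition state was expected to be late. It reasoned that the loss of both double bonds and the closing of two small rings should have to be paid for in the barrier, and that the closure should be electronically disfavoured too.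

Two conventions are needed for what comes next. For the bonds, the bond orders are of Wiberg's kind, in the IAO basis and the charges are IAO charges. For the energies, energies are given in electronic energy at B3LYP-D3(BJ)/def2-SVP in the gas phase, unless something else is named, and a barrier is counted from the minimum at the reactant end of the path.

The place to look near the reactant end of the path is the pair of distances between the atoms that are to be joined: at 24% of the stretch of the path in which the bonds change the electronic energy at B3LYP-D3(BJ)/def2-SVP in the gas phase is 56.8 kcal/mol above the minimum at the reactant end of the path, with C9-C1 at 1.97 Å (bond order 0.18), C6-N5 at 2.37 Å (0.16). What remains to be asked is where each of the two new bonds passes its midpoint. In the calculation C9-C1 is half changed at 44% of the stretch of the path in which the bonds change, while C6-N5 is half changed at 60% of that stretch. On the sequence, the blind forecast that C6-N5 would change before C9-C1 along the path does not hold: along the path C9-C1 changes before C6-N5. As to the number of stages, the forecast that the path would run in two stages does not hold: along the path the bonds change in one stage.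

Where does the saddle point stand on this stretch? The computed path shows that the transition state lies at 60% of the stretch of the path in which the bonds change, and there C9-C1 is further along than C6-N5 at the transition state. The blind forecast that the transition state would be late holds: judged by how far the bond changes have come, the transition state is late.

The height of that point comes out as a barrier of 87.9 kcal/mol in electronic energy above the minimum at the reactant end of the path at B3LYP-D3(BJ)/def2-SVP in the gas phase. A single-point energy on the same geometries yields a barrier of 85.2 kcal/mol in electronic energy above the minimum at the reactant end of the path at ωB97M-V/def2-TZVP//B3LYP-D3(BJ)/def2-SVP in the gas phase. Regarding the height, the blind forecast of 65.0 kcal/mol for the barrier in electronic energy above the minimum at the reactant end of the path at B3LYP-D3(BJ)/def2-SVP in the gas phase came out 22.9 kcal/mol too low.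

Beyond the saddle point the thing to watch is the distance between C6 and N5, close to the product end of the stretch: at 97% of the stretch of the path in which the bonds change the electronic energy at B3LYP-D3(BJ)/def2-SVP in the gas phase is 65.1 kcal/mol above the minimum at the reactant end of the path, with C9-C1 at 1.50 Å (bond order 0.91), C6-N5 at 1.72 Å (0.83).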